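Let me read what is drawn before anything else. The propanoyl member is `COC[N:7]=[N+:6]=[N-:5].CCC(=O)/[CH:9]=[CH:8]/C>>CCC(=O)[C@@H:9]1[N:5]=[N:6][N:7](COC)[C@H:8]1C`. The propyl member is `COC[N:7]=[N+:6]=[N-:5].CCC/[CH:9]=[CH:8]/C>>CCC[C@@H:9]1[N:5]=[N:6][N:7](COC)[C@H:8]1C`. The azide is the same in both, with a methoxymethyl group on N7. The alkene carries a methyl on C8 in both. The group on C9 is the one thing that differs: a propanoyl group in one drawing, a propyl group in the other. I commit to that as the whole change. Two bonds form, N7-C8 and N5-C9, so a ring closes. The product ring has five atoms: C9, N5, N6, N7 and C8. C8-C9 drops to a single bond, and so does N6-N7. So the changed group sits directly on an atom that gains a bond.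

From these structures the forecaster reasoned that a propyl group would do little to the alkene's unoccupied orbital. The forecaster reasoned that the propanoyl carbonyl would lower that orbital substantially. The forecaster thought that the carbonyl would stay conjugated with the double bond in the transition state. It expected the propanoyl member to have the lower barrier, and it also guessed the size of the gap.

The level is ωB97M-V/def2-TZVP//B3LYP-D3(BJ)/def2-SVP in the gas phase, the energies are given in electronic energy and a barrier is counted from the separated molecules, unless something else is named. The blind forecast that the propanoyl member would have the lower barrier holds: the barrier in electronic energy above the separated molecules at ωB97M-V/def2-TZVP//B3LYP-D3(BJ)/def2-SVP in the gas phase for the propyl member, 20.3 kcal/mol, is higher than that for the propanoyl member, 14.2 kcal/mol. On the gap, the blind forecast of 5.0 kcal/mol for the gap by which the propanoyl member would lie below the other, both barriers taken in electronic energy above the separated molecules at ωB97M-V/def2-TZVP//B3LYP-D3(BJ)/def2-SVP in the gas phase, came out 1.1 kcal/mol too small, which counts as a hit. From one member to the other, the barrier in electronic energy above the separated molecules at ωB97M-V/def2-TZVP//B3LYP-D3(BJ)/def2-SVP in the gas phase of the propyl member lies 6.1 kcal/mol above that of the propanoyl member. I make one check with the method that built the geometries. The barrier in electronic energy above the separated molecules at B3LYP-D3(BJ)/def2-SVP in the gas phase for the propanoyl member, 7.3 kcal/mol, is lower than that for the propyl member, 14.1 kcal/mol.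

Now I open each transition state and look at the bonds. Charges are IAO charges and bond orders are Wiberg bond orders in the IAO basis, at B3LYP-D3(BJ)/def2-SVP. The transition state is early in both members. The changed group sits on C9. The bond to ask about next is N5-C9, the new bond on that carbon. N5-C9 has covered 31% of the way to its product bond order at the transition state of the propanoyl member, and N5-C9 has covered 36% of the way to its product bond order at the transition state of the propyl member. I move across the ring to the other new bond, N7-C8, at the carbon with the methyl. The share of its change in bond order that N7-C8 has made at the transition state of the propyl member, 31%, is smaller than that at the transition state of the propanoyl member, 40%.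

Now the charges, atom by atom. I begin on the carbon that bears the changed group. The charge on C9 at the transition state of the propyl member, -0.14 e, is more positive than that at the transition state of the propanoyl member, -0.23 e. N5, the azide atom bonding to C9, comes next. The charge on N5 at the transition state of the propanoyl member, -0.15 e, and that at the transition state of the propyl member, -0.17 e, are about the same. N7 sits at the other end of the azide. The charge on N7 at the transition state of the propyl member, -0.25 e, is more negative than that at the transition state of the propanoyl member, -0.21 e.

Where does the step end? The reaction energy in electronic energy between the separate, relaxed molecules of the two sides at ωB97M-V/def2-TZVP//B3LYP-D3(BJ)/def2-SVP in the gas phase for the propanoyl member, -30.5 kcal/mol, is higher than that for the propyl member, -34.6 kcal/mol.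

One reacting atom remains: C8, the carbon with the methyl. The charge on C8 at the transition state of the propanoyl member, -0.04 e, is more positive than that at the transition state of the propyl member, -0.08 e. Does the charge on C8 at the transition state go along with the barrier?

In this pair the lower barrier in electronic energy above the separated molecules at ωB97M-V/def2-TZVP//B3LYP-D3(BJ)/def2-SVP in the gas phase goes with the less negative charge on C8 at the transition state.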